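`C[C:2]1=[C:8](C(F)F)[CH2:3][N:7]=[N:6][CH2:1]1>>C[C:2]([C:8](C(F)F)=[CH2:3])=[CH2:1].[N:7]#[N:6]`

`C[C:2]1=[C:8](F)[CH2:3][N:7]=[N:6][CH2:1]1>>C[C:2]([C:8](F)=[CH2:3])=[CH2:1].[N:7]#[N:6]`

The pair shown is made of two reactions of a single class: each time, from left to right as drawn, a retro-Diels-Alder loss of dinitrogen from a 3,6-dihydropyridazine to a diene.

The difluoromethyl member and the fluoro member share one skeleton: a six-membered ring running C1, C2, C8, C3, N7, N6, with a methyl group on C2. On the left-hand side of each reaction stands this ring alone, drawn with a double bond between C2 and C8 and another between N6 and N7; C1 and C3 are its two methylene carbons, each bonded to a nitrogen. On the right-hand side stand two separate molecules, an open-chain diene and dinitrogen. C3-N7 and C1-N6 are gone. C3-C8 rises to a double bond, and C2-C1 rises to a double bond, while C8-C2 drops to a single bond. N6-N7 is a triple bond on the right-hand side. These changes are the same in both members.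

The one group that is changed stands on C8, on both sides of each reaction: the difluoromethyl member has a difluoromethyl group there, bonded through its carbon, and the fluoro member has a fluorine atom. C8 is thus an atom whose own bonds change, in C3-C8 and C8-C2. Its neighbour C3 carries C3-N7, one of the two bonds that break.

Both reaction energies are defined alike: the difference between the separate, relaxed molecules of the two sides, with the left-hand side subtracted; the same structures, those optimised at B3LYP-D3(BJ)/def2-SVP, are used at both levels; gas phase and electronic energy are common to the four reaction energies; two reaction energies within 1.0 kcal/mol of each other are too close to call; otherwise the more negative one is named as the lower.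

For the reaction energy at B3LYP-D3(BJ)/def2-SVP the calculation returns -29.4 kcal/mol for the difluoromethyl member and -33.4 kcal/mol for the fluoro member, so that the fluoro member lies 4.0 kcal/mol lower.

The reaction energies at B3LYP-D3(BJ)/def2-TZVP are -34.9 kcal/mol (the difluoromethyl member) and -39.3 kcal/mol (the fluoro member): a difference of 4.4 kcal/mol, and the fluoro member lies lower.

Subtracting the difluoromethyl member's reaction energy from the fluoro member's gives the energy of a formal exchange: the fluoro member's reaction forwards, the difluoromethyl member's backwards.

On going from B3LYP-D3(BJ)/def2-SVP to B3LYP-D3(BJ)/def2-TZVP the reaction energy of the difluoromethyl member shifts by -5.5 kcal/mol, the one of the fluoro member by -5.9 kcal/mol; with its sign, the difference is -4.0 kcal/mol before and -4.4 kcal/mol after the change, 0.4 kcal/mol apart.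

In this class, where 315 pairs of 253 reactions are counted, a pair's difference changes by a median of 0.3 kcal/mol, against 6.1 kcal/mol for a reaction energy alone, both as sizes; in eight pairs out of ten the change is 0.7 kcal/mol or less; for the 240 pairs that can be ranked at B3LYP-D3(BJ)/def2-SVP, the ranking at B3LYP-D3(BJ)/def2-TZVP is the same in 224, reversed in none and too close to call in 16; this pair was itself counted for the class.

Given a further pair from this class, no correction is applied: the difference at B3LYP-D3(BJ)/def2-SVP is taken over at B3LYP-D3(BJ)/def2-TZVP, and eight times out of ten that misses by 0.7 kcal/mol or less; the lower member stays the lower in 224 of 240 pairs that can be ranked; for a single reaction energy the median shift is 6.1 kcal/mol: at least twice a difference's 0.3 kcal/mol; agreement between the two settings is counted; the accuracy of either level is a separate matter.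

Carried over unchanged, this pair's difference would be off by 0.4 kcal/mol, within the 0.7 kcal/mol allowed; the ranking is the same both times: the fluoro member lies lower at B3LYP-D3(BJ)/def2-SVP and at B3LYP-D3(BJ)/def2-TZVP.

How often such an estimate holds was counted on some computed cases of the class; for further cases it may hold less often.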